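`Br[c:10]1[n:6][n:1][cH:8][n:5][n:2]1.C[C:11]#[CH:4]>>C[C:11]1=[CH:4][C@:10]2(Br)[N:6]=[N:1][C@H:8]1[N:5]=[N:2]2`

`c1ccc(-[c:10]2[n:6][n:1][cH:8][n:5][n:2]2)nc1.C[C:11]#[CH:4]>>C[C:11]1=[CH:4][C@@:10]2(c3ccccn3)[N:6]=[N:1][C@@H:8]1[N:5]=[N:2]2`

The two reactions drawn here belong to one class: read from left to right, each is a Diels-Alder reaction of an azine with an alkyne.

The alkyne is the same in the bromo member and the 2-pyridyl member: it is propyne, whose triple bond C4-C11 carries a methyl group on C11 and a hydrogen on C4. The azine ring also has the same skeleton in both members. Its six atoms run C10, N6, N1, C8, N5, N2, and the bond from N2 back to C10 closes the ring; C8 carries a hydrogen.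

Two bonds form in both reactions, C10-C4 and C8-C11, and none of the bonds in the drawing breaks. The hydrogen-bearing alkyne carbon C4 joins C10, and the methyl-bearing alkyne carbon C11 joins C8. C4-C11 becomes a double bond. In the ring, C10-N2, C10-N6, N5-C8 and N1-C8 drop to single bonds, while N2-N5 and N6-N1 rise to double bonds.

The one group that changes stands on C10: a bromine atom in the bromo member, and in the 2-pyridyl member a pyridine ring attached through the carbon next to its nitrogen. C10 gains a bond in the reaction, which places the changed group directly on a reacting atom.

Each product is a bicycle with C10 and C8 as its bridgeheads. Three bridges of two atoms join them: N6 and N1, N2 and N5, C4 and C11. Each bridge holds one double bond. C10 keeps the changed group, C8 its hydrogen and C11 its methyl group.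

Both members' barriers are counted from the separated molecules; no lower barrier is named where the two lie within 1.0 kcal/mol; all barriers here are electronic energies in the gas phase; the energies at both levels rest on the geometries optimised at B3LYP-D3(BJ)/def2-SVP.

At B3LYP-D3(BJ)/def2-SVP the calculation gives 13.5 kcal/mol for the bromo member and 12.1 kcal/mol for the 2-pyridyl member: the two lie 1.4 kcal/mol apart, and the 2-pyridyl member has the lower barrier.

The barriers at ωB97M-V/def2-TZVP are 17.0 kcal/mol for the bromo member and 15.2 kcal/mol for the 2-pyridyl member, a gap of 1.8 kcal/mol with the 2-pyridyl member as the lower.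

The change from B3LYP-D3(BJ)/def2-SVP to ωB97M-V/def2-TZVP moves the bromo member's barrier by +3.5 kcal/mol and the 2-pyridyl member's by +3.1 kcal/mol: the gap (the 2-pyridyl member's barrier less the bromo member's) goes from -1.4 kcal/mol to -1.8 kcal/mol and so moves by 0.4 kcal/mol.

Across 50 counted pairs of 50 reactions in this class, the sizes of the moves have these medians: 4.1 kcal/mol for a barrier, 0.4 kcal/mol for a gap; for eight of ten gaps the move is 1.1 kcal/mol or less; of the 22 pairs whose gap is called at B3LYP-D3(BJ)/def2-SVP, the order at ωB97M-V/def2-TZVP is the same in 20, the reverse in none and too close to call in 2; this pair is one of those counted.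

With a further pair of the class in view, the estimate of the gap at ωB97M-V/def2-TZVP is the gap at B3LYP-D3(BJ)/def2-SVP, to within 1.1 kcal/mol in eight cases of ten; against a gap's 0.4 kcal/mol, a barrier's own median move is 4.1 kcal/mol: twice as much or more; these numbers leave aside how near either level comes to the truth.

Worked on this pair: a move of 0.4 kcal/mol, within the allowance of 1.1 kcal/mol; the 2-pyridyl member has the lower barrier at B3LYP-D3(BJ)/def2-SVP and at ωB97M-V/def2-TZVP alike: the order holds.

How often such an estimate holds was counted on some computed cases of the class; for further cases it may hold less often.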